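`C[C:4](C)=[N:3]/[C:5](C)=[CH:1]/N`

Four bonds to track, C4-C1, C5-C1, C5-N3 and C4-N3, in this one step: `C[C:4](C)=[N:3]/[C:5](C)=[CH:1]/N>>C[C:4]1(C)[N:3]=[C:5](C)[CH:1]1N`. A carbon-carbon bond forms, a carbon-nitrogen single bond becomes a double bond, a carbon-carbon double bond becomes a single bond and a carbon-nitrogen double bond becomes a single bond: this pattern the step shares with the other members of its class, steps that start from one molecule, all from a public data set, all recomputed alike. The class takes in which changing bonds share an atom and leaves out all else in a structure; in size the members go up to 10 non-hydrogen atoms. The reactant is a neutral open chain, and its backbone runs C4, N3, C5, C1, with C4-N3 and C5-C1 drawn as double bonds and C5-N3 as the single bond between them. C4 stands at one end of this backbone and carries two methyl groups. N3 bears no hydrogen. C5 carries one methyl group. C1 stands at the other end and carries one hydrogen and an amino group, the one unlabelled nitrogen in the molecule. The two ends join, and C4-C1 is the new bond. C5-C1 drops to a single bond, C5-N3 rises to a double bond and C4-N3 drops to a single bond. New in the product is a four-membered ring of three carbons and one nitrogen, with one double bond in it. C4 and C1 are now saturated ring carbons bonded to each other, C4 holding its two methyl groups and C1 its hydrogen and amino group, while C5, with its methyl group, and N3 are the doubly bonded pair. Gas phase, electronic energies, barriers from the minimum at the reactant end of the path; the geometries come from B3LYP-D3(BJ)/def2-SVP. From B3LYP/def2-SVP to B3LYP-D3(BJ)/def2-SVP this step's barrier goes from 34.1 kcal/mol to 33.4 kcal/mol: by -0.7 kcal/mol. Among the 289 steps of its class computed alike the median move is -0.3 kcal/mol; between -0.8 kcal/mol and +0.1 kcal/mol lie eight of ten: this step lies inside that span. In the median the class hardly moves, by -0.3 kcal/mol: what matters is the allowance; for a next step computed alike expect the barrier at B3LYP-D3(BJ)/def2-SVP within 0.5 kcal/mol of its barrier at B3LYP/def2-SVP plus the class's median: in the class itself that held for eight of ten or more of the steps. This step's own barriers, 34.1 kcal/mol at B3LYP/def2-SVP and 33.4 kcal/mol at B3LYP-D3(BJ)/def2-SVP, differ by 0.7 kcal/mol; with the median added the sum reads 33.8 kcal/mol and misses by 0.4 kcal/mol: within the allowance. This step is itself among the 289 steps counted.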